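Start with the groups on and next to the reacting atoms, as you can read them in the drawing: `[H]/N=[C:2]([O:6][CH:3]=O)/[CH:4]=N/[H]>>N=[C:2]=[O:6].[H]/N=[CH:4]/[CH:3]=O`. What sits at C2? An imine nitrogen carrying its hydrogen, double-bonded to C2, with O6 and C4 as the other two neighbours. And at C4? A second imine nitrogen with its hydrogen, plus one hydrogen on the carbon itself. C3 is a formyl carbon: it bears one hydrogen and a doubly bonded oxygen, and it is tied to the rest of the molecule through O6 alone. What changes in this step is this: a carbon-carbon bond forms, a carbon-carbon bond breaks, a carbon-oxygen bond breaks and a carbon-oxygen single bond becomes a double bond; the class of this step holds steps that start from one molecule, taken from two public data sets and computed anew, that share one pattern of such changes with it. The class takes in which changing bonds share an atom and leaves out all else in a structure; in size the members go up to 10 non-hydrogen atoms. Now you can put labels on those changes. C3-C4 forms, which hands the formyl carbon a new partner. C3-O6 breaks, and C2-C4 breaks too, so the one molecule comes apart into two. What is new in each product? C2-O6 rises to a double bond, and C2, with its nitrogen, ends as `N=[C:2]=[O:6]`, isocyanic acid. C4 and C3 stand joined in `[H]/N=[CH:4]/[CH:3]=O`, an imine carbon bonded to an aldehyde carbon. And where are the reacting atoms at the saddle point? There C2, O6, C3 and C4 form a ring of four atoms. Geometries from B3LYP-D3(BJ)/def2-SVP; on them electronic energies in the gas phase, barriers from the minimum at the reactant end of the path. This step's barrier reads 75.7 kcal/mol at B3LYP/def2-SVP and 75.5 kcal/mol at B3LYP-D3(BJ)/def2-SVP, a move by -0.2 kcal/mol. Among the 107 steps of its class computed alike the median move is -1.2 kcal/mol; between -2.2 kcal/mol and -0.3 kcal/mol lie eight of ten: this step lies over the upper end of that span. Take the barrier at B3LYP/def2-SVP of a next step computed alike and add the median of its class; the barrier at B3LYP-D3(BJ)/def2-SVP should lie within 1.0 kcal/mol of that: of the steps counted, eight of ten or more bear that out. This step's own barriers, 75.7 kcal/mol at B3LYP/def2-SVP and 75.5 kcal/mol at B3LYP-D3(BJ)/def2-SVP, differ by 0.2 kcal/mol; adding the median gives 74.5 kcal/mol and leaves 1.0 kcal/mol: within the allowance; on this step the median added makes the miss larger, not smaller; that allowance is the span's longer side from the median: a step can lie beyond the end nearer the median and within the allowance. This step is one of the 107 steps counted.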